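`Br/[CH:1]=[CH:2]/[CH:3]=[CH2:8].Fc1cccc(C[CH:6]=[O:9])c1`

We begin with the ring of six reacting atoms, C1, C2, C3 and C8 from the diene chain, O9 and C6 from the aldehyde, drawn here for the bromo member: `Br/[CH:1]=[CH:2]/[CH:3]=[CH2:8].Fc1cccc(C[CH:6]=[O:9])c1>>Fc1cccc(C[C@H:6]2[C@@H:1](Br)[CH:2]=[CH:3][CH2:8][O:9]2)c1`. Beside it we put the hydrogen member, with the diene `[CH2:1]=[CH:2][CH:3]=[CH2:8]` and the same aldehyde `[O:9]=[CH:6]Cc1cccc(F)c1`. Let us walk round the ring on the board. Two bonds form, C1-C6 and C8-O9. C2-C3 rises to a double bond, while C1-C2, C3-C8 and C6-O9 each drop to a single bond. The one change between the two reactions is the group on C1: bromine in one, hydrogen in the other. That group sits directly on an atom that gains a bond, and C8, the other end of the diene, lies three bonds along the chain from it.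

Two questions are open for us. What does the bromine do to the barrier, and what does it do to each new bond at the transition state? Unless something else is named, barriers are counted from the separated molecules and given in electronic energy, in the gas phase, at ωB97M-V/def2-TZVP//B3LYP-D3(BJ)/def2-SVP. Then the comparison we came for: in the calculation, going from the hydrogen member to the bromo member lowers the barrier in electronic energy above the separated molecules at ωB97M-V/def2-TZVP//B3LYP-D3(BJ)/def2-SVP in the gas phase by 1.2 kcal/mol, from 24.2 kcal/mol to 23.0 kcal/mol.

Now we look at each transition state in turn. The bond orders are of Wiberg's kind, in the IAO basis and the charges are IAO charges, at B3LYP-D3(BJ)/def2-SVP. The bromine stands on C1. The bond to ask about now is C1-C6. How long is it in each member? In the optimised structures, C1-C6 at the transition state of the bromo member, 2.08 Å, is longer than that bond at the transition state of the hydrogen member, 2.03 Å. We walk on round the ring to the other new bond, at the opposite end of the diene chain. How long is that one? Here C8-O9 at the transition state of the hydrogen member, 2.06 Å, is longer than that bond at the transition state of the bromo member, 1.99 Å. Where does each saddle point lie along the path? The transition state is central in both members. Back at C1, what charge does the reacting carbon carry? The charge on C1 at the transition state of the bromo member, -0.22 e, is more positive than that at the transition state of the hydrogen member, -0.29 e. And the other atoms that take part in the new bonds? The two members are about the same in the charge on C8, the charge on C6 and the charge on O9, all at the transition state.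

Where does the step end, once the ring has closed in `Fc1cccc(C[C@@H:6]2[O:9][CH2:8][CH:3]=[CH:2][C@@H:1]2Br)c1` and in `Fc1cccc(C[C@H:6]2[CH2:1][CH:2]=[CH:3][CH2:8][O:9]2)c1`? The reaction energy in electronic energy between the separate, relaxed molecules of the two sides at ωB97M-V/def2-TZVP//B3LYP-D3(BJ)/def2-SVP in the gas phase for the hydrogen member, -28.5 kcal/mol, is higher than that for the bromo member, -30.5 kcal/mol. Does the C8-O9 distance at the transition state go along with the barrier here?

In this pair the lower barrier in electronic energy above the separated molecules at ωB97M-V/def2-TZVP//B3LYP-D3(BJ)/def2-SVP in the gas phase goes with the shorter C8-O9 distance at the transition state.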